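The drawn structures come before any energy, and the reaction as drawn is `C(CCC)c1n(nnc1CN(C)C[C:4]#[CH:5])C.[N:6](=[N+:1]=[N-:9])C1CCCCC1>>n1nc(CN(C)C[c:4]2[cH:5][n:6](C3CCCCC3)[n:1][n:9]2)c(CCCC)n1C`. The substrate carries a terminal alkyne, made of C4 and C5, joined through a methylene group to a tertiary amine nitrogen. That nitrogen also bears a methyl group and a methylene link to a triazole ring, which itself bears a butyl group and a methyl group. The cyclohexyl azide holds its three nitrogens in a row, with N6 bonded to the cyclohexyl ring, N1 in the centre and N9 terminal. In the product, C5-N6 and C4-N9 are new bonds, and a new triazole ring stands where the alkyne and the azide were.

As drawn, the step is a cycloaddition of an azide to a terminal alkyne that gives the 1,4-triazole.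

The forecaster had the drawings, the bonds that change, the method and what was asked, and no number. The forecaster judged the alkyne to be unactivated, and it reasoned that the neighbouring amine carbon would offer little polar assistance. The forecaster assumed no electronic role for the distant triazole with its butyl group. The barrier should then be mostly the cost of bending the near-linear azide and alkyne. The cyclohexyl group was thought to add only a slight penalty at N6. The forecaster reasoned that an electronic energy would carry no entropy cost. The forecaster also reasoned that dispersion attraction between the substrate and the cyclohexyl ring would lower the value a little. For the geometry, the forecaster reasoned that the terminal carbon C5 could approach more closely, and that N6 carried electron density in the relevant azide orbital. C5-N6 should therefore be the more advanced bond. The forecaster pictured C4 as hemmed in by its methylene arm, and it reasoned that C4-N9 should be the longer of the forming bonds.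

A neural network potential named OrbMol v2 yielded both geometries and energies. The potential aims to copy ωB97M-V with def2-TZVPD. A small network trained on like steps at the potential's target DFT level corrected geometries and energies alike. Here the measure is gas-phase electronic energy, from the isolated molecules. The step as a whole comes with a -76.2 kcal/mol reaction energy between the isolated, relaxed molecules of both sides. The climb comes out as a 17.6 kcal/mol barrier. The blind forecast of 17.0 kcal/mol for the barrier proved 0.6 kcal/mol too low. The path was traced from one initial conformer.

How far have the bonds changed at the transition state? Here GFN2-xTB supplied charges and Wiberg bond orders. The forming bonds show a C5-N6 bond order of 0.27 at the saddle point and a C4-N9 bond order of 0.27. The alkyne and azide bonds carry a C5-C4 bond order of 2.58, an N6-N1 bond order of 1.45 and an N1-N9 bond order of 2.10.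

The lengths complete the comparison between the two pictures. The new ring of the product has C5-N6 measuring 1.35 Å at the end of the path and C4-N9 at 1.36 Å at the path's product end. Against these, the optimised saddle point shows C5-N6 of length 2.11 Å at the saddle point. The forecast of 2.08 Å for C5-N6 turned out 0.03 Å too short. For the other forming bond, C4-N9 in the transition structure, 2.16 Å, is longer than C5-N6, 2.11 Å. The blind guess of 2.22 Å for C4-N9 at the saddle point lay 0.06 Å too long.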